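`COC(=O)[N-:3][N+:9](C)=[CH2:1].C[CH:2]=[CH2:6]>>COC(=O)[N:3]1[N:9](C)[CH2:1][CH2:6][C@H:2]1C`

`COC(=O)[N-:3][N+:9](C)=[CH2:1].O=C[CH:2]=[CH2:6]>>COC(=O)[N:3]1[N:9](C)[CH2:1][CH2:6][C@@H:2]1C=O`

The pair shown is made of two reactions of a single class: from left to right as drawn, a 1,3-dipolar cycloaddition of an azomethine imine to an alkene each time.

The single change between the two reactions lies on C2 of the alkene: the methyl member carries a methyl group there, the formyl member a formyl group. The left-hand side of each reaction holds two molecules. One is the same azomethine imine in both, in which N3 bears a negative formal charge and the ester group, N9 bears a positive formal charge and a methyl group, and C1 is a methylene end joined to N9 by a double bond. The other is propene in the methyl member and propenal in the formyl member, with C2 joined to the terminal carbon C6 by a double bond. Each right-hand side is one neutral molecule built on a saturated five-membered ring of N3, N9, C1, C6 and C2. Two bonds form in both reactions, C1-C6 and N3-C2. C1-N9 drops to a single bond, C6-C2 drops to a single bond, and the formal charges on N3 and N9 are gone. On the right-hand side the changed group stands on C2, now the ring carbon joined to N3 and C6, so on both sides it sits directly on an atom whose bonds change.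

Which member has the lower, that is the more negative, reaction energy is said only for differences above 1.0 kcal/mol; either member's reaction energy is a difference between the separate, relaxed molecules of the two sides: right-hand side less left-hand side; reactants and products keep the structures optimised at B3LYP-D3(BJ)/def2-SVP, where their harmonic frequencies are computed as well; the level B3LYP-D3(BJ)/def2-SVP and the gas phase are common to the four reaction energies; free energy is meant at 298.15 K, with each molecule as an ideal gas at 1 atm; both reactions join two molecules into one; the entropy lost with the free motion of two molecules enters only the free energy, with a plus sign.

The reaction energies in electronic energy are -50.9 kcal/mol (the methyl member) and -49.2 kcal/mol (the formyl member): the methyl member is lower in reaction energy by 1.7 kcal/mol.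

The methyl member has a reaction energy of -32.6 kcal/mol in free energy, the formyl member one of -31.6 kcal/mol: too close to call, the difference being 1.0 kcal/mol.

Subtracting the methyl member's reaction energy from the formyl member's gives the energy of a formal exchange: the formyl member's reaction forwards, the methyl member's backwards.

The methyl member's reaction energy shifts by +18.3 kcal/mol between electronic energy and free energy; the formyl member's shifts by +17.6 kcal/mol; with its sign, the difference is +1.7 kcal/mol before and +1.0 kcal/mol after the change, 0.7 kcal/mol apart.

Within the class (113 counted pairs from 146 reactions), signs aside, the median is 18.5 kcal/mol for a reaction energy's shift and 0.6 kcal/mol for a difference's change, and 1.0 kcal/mol bounds the change in eight pairs out of ten; 82 pairs can be ranked in electronic energy, and in free energy the ranking is unchanged in 72, reversed in none and lost, as too close, in 10; this pair was itself counted.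

In the case of one more pair from this class, take the difference as it stands in electronic energy and use that value in free energy: eight pairs out of ten stay within 1.0 kcal/mol; the ranking is kept in 72 of 82 ranked pairs; one reaction energy alone shifts by 18.5 kcal/mol in the median, at least double the 0.6 kcal/mol of a difference; what is measured is the change of the kind of energy, not the error of the harmonic treatment.

For this pair the rule is off by 0.7 kcal/mol, a miss within the 1.0 kcal/mol that covers eight pairs in ten; and a ranking is possible in electronic energy (the methyl member lower) but not in free energy.

How often such an estimate holds was counted on some computed cases of the class; for further cases it may hold less often.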